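What happens when this sulfur compound meets this alkene, and how high is the barrier?

Let us stay with the structures for a while and start with the groups on the reacting atoms in `[CH2:6]=[S+:4][O-:7].C/[CH:3]=[CH:5]\c1cccc([N+](=O)[O-])c1>>C[C@H:3]1[CH2:6][S:4][O:7][C@H:5]1c1cccc([N+](=O)[O-])c1`. The alkene has two different ends. C3 bears a methyl group and one hydrogen. C5 bears one hydrogen and an aryl ring, and that ring carries a nitro group at the meta position. The other partner is a chain of three atoms: the methylene end C6 is doubly bonded to S4, and S4 is singly bonded to O7. As drawn, S4 has a formal plus charge and O7 a formal minus charge, and S4 stands in the middle of the chain with C6 and O7 at its two ends.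

Now read the product atom by atom: C3, C6, S4, O7, C5 and back to C3. That is a ring of five atoms, with the sulfur and the oxygen as neighbours. The methylene carbon C6 is now bonded to C3, the carbon with the methyl group, and O7 is bonded to C5, the carbon with the aryl ring. Both groups have stayed on their carbons, and C3 and C5 are stereocentres as drawn. The formal charges on S4 and O7 are gone.

So C6-C3 and O7-C5 form in the same step, and C6-S4 and C3-C5 each drop to a single bond. At the transition state the reacting atoms form a ring of five atoms, and the transition state is endo. Those are the structures; the energy of the step comes next.

Each number in a solvent rests on single points at the gas-phase geometries, in electronic energy at B3LYP-D3(BJ)/def2-SVP, and is set against the gas phase; the barrier is counted from the complex of the two partners; up to 0.5 kcal/mol counts as about the same. The calculation gives this step a barrier of 16.2 kcal/mol in the gas phase. C5 is the carbon that carries the aryl ring. With the conductor-like model, acetonitrile lowers the barrier by 1.4 kcal/mol; toluene lowers it by 0.7 kcal/mol. With SMD, acetonitrile lowers the barrier by 1.9 kcal/mol; toluene lowers it by 1.0 kcal/mol. In the product, C6 stands between C3 and S4. The conductor-like model and SMD lie within 0.5 kcal/mol of each other in the barrier, for each solvent. Charges are IAO charges. The labelled atoms are C3 and C5 of the alkene and C6, S4 and O7 of the three-atom chain, and at them C6-C3 and O7-C5 form while C6-S4 and C3-C5 each drop to a single bond. At the transition state the labelled atoms bear 0.44 e less charge, signs aside, than at the reactant end of the path. Take 100 steps computed alike whose labelled atoms bear over 0.10 e less charge, signs aside, at the transition state: acetonitrile in the conductor-like model lowers the barrier in 31 of them, leaves it about the same in 35 and raises it in 34; this step is among the 31 with the lower barrier; in SMD acetonitrile lowers this step's barrier. This step's gas-phase barrier is better taken from ωB97M-V/def2-TZVP, which on the same geometries gives 25.3 kcal/mol.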